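Student: What do people mean by "the barrier" of this cycloaddition, and how high is it?

Tutor: Start with the drawn structures. The dipole `[CH:7]#[N+:9][CH2-:8]` has two carbon ends, C7 and C8, on either side of the positively charged N9, and C8 carries the formal negative charge. The alkene partner `CC(C)(C)C(=O)[CH:1]=[CH2:5]` has an unsubstituted methylene end, C5, while C1 bears the ketone group, whose other side holds a tert-butyl group. The bonds C7-C5 and C8-C1 form, so a ring of five atoms closes in `CC(C)(C)C(=O)[C@@H:1]1[CH2:8][N:9]=[CH:7][CH2:5]1`.

From the structures alone, a forecaster expected an electron-rich dipole to pair well with an alkene made electron-poor by its ketone. The forecaster reasoned that such a pairing should leave only a very low climb. For the reaction energy, the forecaster argued that a very unstable, charge-separated dipole would become a neutral ring with an ordinary imine, and that two sigma bonds would be won for two pi bonds given up. It reasoned that the step should therefore release a great deal of energy.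

Now the convention: barriers are counted from the separated molecules; unless something else is named they are given in electronic energy, in the gas phase, at ωB97M-V/def2-TZVP//B3LYP-D3(BJ)/def2-SVP. On that footing the saddle point, with the ketone's carbonyl group s-cis to the reacting double bond, has a -0.2 kcal/mol barrier in electronic energy above the separated molecules at ωB97M-V/def2-TZVP//B3LYP-D3(BJ)/def2-SVP in the gas phase. For this height, the blind forecast of 5.0 kcal/mol for the barrier in electronic energy above the separated molecules at ωB97M-V/def2-TZVP//B3LYP-D3(BJ)/def2-SVP in the gas phase lies 5.2 kcal/mol over the calculated value. The product side lies at a -76.8 kcal/mol reaction energy in electronic energy between the separate, relaxed molecules of the two sides at ωB97M-V/def2-TZVP//B3LYP-D3(BJ)/def2-SVP in the gas phase. The blind forecast of -60.0 kcal/mol for the reaction energy in electronic energy between the separate, relaxed molecules of the two sides at ωB97M-V/def2-TZVP//B3LYP-D3(BJ)/def2-SVP in the gas phase lies 16.8 kcal/mol over the calculated value.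

The same saddle point carries other numbers once the kind of energy changes. Zero-point energy is the vibrational energy that a molecule keeps even in its lowest vibrational state. With it included, the calculation finds a 1.4 kcal/mol barrier in electronic energy with zero-point energy above the separated molecules at ωB97M-V/def2-TZVP//B3LYP-D3(BJ)/def2-SVP in the gas phase. The enthalpy comes next, with a 0.7 kcal/mol barrier in enthalpy above the separated molecules at ωB97M-V/def2-TZVP//B3LYP-D3(BJ)/def2-SVP in the gas phase. In free energy the answer is a 13.0 kcal/mol barrier in free energy (harmonic, 1 atm) above the separated molecules at ωB97M-V/def2-TZVP//B3LYP-D3(BJ)/def2-SVP in the gas phase. Treating the low modes after Grimme yields a 13.6 kcal/mol barrier in free energy (low modes after Grimme, 1 atm) above the separated molecules at ωB97M-V/def2-TZVP//B3LYP-D3(BJ)/def2-SVP in the gas phase. A change of standard state on top of that leaves an 11.7 kcal/mol barrier in free energy (low modes after Grimme, 1 M) above the separated molecules at ωB97M-V/def2-TZVP//B3LYP-D3(BJ)/def2-SVP in the gas phase.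

Last, the starting point of the count. From where else can one count? With the other starting point, the optimised structures show a 3.9 kcal/mol barrier in electronic energy above the complex of the two partners at ωB97M-V/def2-TZVP//B3LYP-D3(BJ)/def2-SVP in the gas phase, and in free energy a 6.5 kcal/mol barrier in free energy (harmonic, 1 atm) above the complex of the two partners at ωB97M-V/def2-TZVP//B3LYP-D3(BJ)/def2-SVP in the gas phase.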